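A: Start with what the forecaster could see. It had the two drawn structures, the reactant `[H]/N=[C:9](/C)[N:1](C)N/[C:7](C)=[N:3]/[H]` and the product `[H]/N=[C:9](/C)[NH:3][C@@:7]1(C)N[N:1]1C`, the bonds that change, the method and the medium. It had no energy, no length and no geometry of the saddle point.

B: Then read the drawing for me.

A: In the reactant N1 carries a methyl group and is bonded to C9 and to the second hydrazine nitrogen. That nitrogen is bonded to C7. In the product N1-C9 is broken. N1-C7 is a new bond, and so is C9-N3. C7, N1 and the second hydrazine nitrogen make a ring of three atoms in the product.

B: And the reacting atoms?

A: N1, C9, N3 and C7 form a ring of four atoms at the transition state.

B: How did the forecaster get from there to a barrier?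

A: The forecaster reasoned that closing a small ring from two neighbouring nitrogens and a carbon would cost energy. It expected the product to lie above the reactant. The forecaster argued that C9 would give up some of its delocalisation while it passes from one nitrogen to the other. It also thought that the geometry of the loop would keep the orbital overlap from being ideal. From these two points the forecaster concluded that the barrier should be high.

B: And the look of the saddle point?

A: The forecaster inferred that a product of high energy should go with a late transition state. It expected the new bonds to be largely made there. It expected N1-C7 to be short for a partial bond, with the ring almost closed, and N1-C9 to be well stretched.

B: Begin with the geometry, then. Where does the ring-closing bond stand?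

A: The optimised saddle point has an N1-C7 distance of 1.60 Å at the transition state, against an N1-C7 distance of 1.43 Å at the product end of the path. The blind forecast of 1.85 Å for N1-C7 at the transition state was 0.25 Å too long.

B: The bond that is given up?

A: It starts from an N1-C9 distance of 1.40 Å at the reactant end of the path and the calculation finds an N1-C9 distance of 1.67 Å at the transition state. For this length, the forecast of 1.90 Å for N1-C9 was 0.23 Å too long.

B: The third bond had no guess attached, but I want it anyway.

A: For that contact the structure shows a C9-N3 distance of 1.84 Å.

B: Lengths alone do not tell me how far each bond has come. What measure do you use?

A: A word on the measure: the bond orders are of Wiberg's kind, in the IAO basis and the charges are IAO charges, at B3LYP-D3(BJ)/def2-SVP. By it, N1-C7 stands at 68% of its change in bond order at the transition state, and N1-C9 stands at 41% of its change in bond order. For the migrating carbon, C9-N3 stands at 45% of its change in bond order.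

B: And over all three?

A: The three forming and breaking bonds have made 52% of their change in bond order on average. As to where the saddle point sits on the path, the blind forecast that the transition state would be late does not hold: this is a central transition state.

B: Now the energies. What convention?

A: The convention is this: unless something else is named, an energy here is an electronic energy at M06-2X/def2-TZVP on geometries from B3LYP-D3(BJ)/def2-SVP in the gas phase, and a barrier is counted from the minimum at the reactant end of the path. The product side comes with a reaction energy of 19.6 kcal/mol in electronic energy between the minima at the two ends of the path at M06-2X/def2-TZVP//B3LYP-D3(BJ)/def2-SVP in the gas phase.

B: And the climb itself?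

A: The geometry method has a barrier in electronic energy above the minimum at the reactant end of the path at B3LYP-D3(BJ)/def2-SVP in the gas phase that comes to 75.7 kcal/mol. A second functional brings a barrier in electronic energy above the minimum at the reactant end of the path at ωB97M-V/def2-TZVP//B3LYP-D3(BJ)/def2-SVP in the gas phase that comes to 72.8 kcal/mol. The reference value is a barrier in electronic energy above the minimum at the reactant end of the path at M06-2X/def2-TZVP//B3LYP-D3(BJ)/def2-SVP in the gas phase that comes to 73.3 kcal/mol. The blind forecast of 45.0 kcal/mol for the barrier in electronic energy above the minimum at the reactant end of the path at M06-2X/def2-TZVP//B3LYP-D3(BJ)/def2-SVP in the gas phase was 28.3 kcal/mol too low.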